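`CC(=O)OC[C:1](COC(C)=O)=[O+:6][O-:7].C[OH:9]`

The structures as drawn put two identical side chains on the reacting carbon C1, each a methylene group whose oxygen carries an acetyl group, and they set out the whole change: `CC(=O)OC[C:1](COC(C)=O)=[O+:6][O-:7].C[OH:9]>>CC(=O)OC[C:1](COC(C)=O)([O:6][OH:7])[O:9]C`. The step drawn here, read from left to right, is an addition of the O-H bond of a single water or alcohol molecule across a carbonyl oxide, computed in the gas phase. Each of these ester oxygens stands two bonds from C1, and C1 itself bears no hydrogen. On the left side stand two molecules. The first, `CC(=O)OC[C:1](COC(C)=O)=[O+:6][O-:7]`, contains a chain of three atoms, C1, O6 and O7, with C1 doubly bonded to O6. O6 carries a formal positive charge and the terminal O7 a formal negative charge, and these two charges cancel, leaving the molecule neutral overall. The second molecule, `C[OH:9]`, is methanol, in which O9 bears a methyl group and H9. On the right side stands one neutral molecule, `C[O:9][C:1](COC(C)=O)(COC(C)=O)[O:6][OH:7]`. New on this side are C1-O9, at the carbon end of the three-atom chain, and O7-H9, at its oxygen end. The bond O9-H9 is gone, and C1-O6 drops to a single bond. O9 now stands on C1 as a methoxy group. O6 and O7 carry no formal charge in this molecule, and with H9 they make up a hydroperoxide group on C1. With its two side chains identical, C1 of the product is no stereocentre.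

Everything here is at B3LYP-D3(BJ)/def2-SVP in the gas phase, the geometries and harmonic frequencies too; the two reaction energies told here are taken between the separate, relaxed molecules of the two sides, as the product side's energy less the reactant side's; throughout this class two molecules become one. In electronic energy the reaction energy is -47.6 kcal/mol, with zero-point energy -44.1 kcal/mol: this step's correction comes to +3.5 kcal/mol. The correction is a change in zero-point energy, the energy that every vibration keeps even at absolute zero: two molecules end as one, so free motion has turned into further vibrations, and the product side holds more zero-point energy. Over all 22,029 computed steps in which two molecules become one, whatever their class, none larger than 28 non-hydrogen atoms, the median of the corrections is +4.5 kcal/mol and four in five fall between +3.4 kcal/mol and +5.6 kcal/mol; for a similar step of a class not counted here: add 4.5 kcal/mol to its electronic reaction energy; margin 1.1 kcal/mol. That count is mostly of cycloadditions, though, and a whole class of any kind can lie outside its margin. Counting this class alone, 95 steps give a median correction of +3.7 kcal/mol, four in five between +2.9 kcal/mol and +4.9 kcal/mol; the step told here stands inside that range. On a further step of the class the estimate of the reaction energy with zero-point energy is its electronic reaction energy plus 3.7 kcal/mol, give or take 1.2 kcal/mol, that range's farthest reach from its median; the margins told here describe the correction's spread, not the reaction energy's accuracy. For this step the count of molecules alone leads to -43.1 kcal/mol, the calculation to -44.1 kcal/mol: a gap of 1.0 kcal/mol, inside the count's margin of 1.1 kcal/mol. With the class known, -47.6 kcal/mol plus 3.7 kcal/mol comes to -43.9 kcal/mol, which leaves 0.2 kcal/mol to the computed -44.1 kcal/mol, inside the class's margin of 1.2 kcal/mol; here the class's rule comes nearer.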